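`COc1cccc([N:7]=[N+:4]=[N-:5])c1.C[C:9]#[C:8]Br>>COc1cccc(-[n:7]2[n:4][n:5][c:9](C)[c:8]2Br)c1`

`CC(C)(C)[N:7]=[N+:4]=[N-:5].C[C:9]#[C:8]Br>>CC(C)(C)[n:7]1[n:4][n:5][c:9](C)[c:8]1Br`

Read from left to right, both reactions drawn here are of one class: each is a 1,3-dipolar cycloaddition of an azide to an alkyne.

The single change between the two structures is the group on N7. In the 3-methoxyphenyl member that group is a benzene ring, bonded to N7 through one ring carbon and carrying a methoxy group on a meta carbon; in the tert-butyl member it is a quaternary carbon bearing three methyl groups. In both members the changed group is bonded directly to N7, an atom that gains a bond in the reaction. The rest of each azide is the same: a chain of three nitrogens, N7, N4 and N5, with a formal positive charge on the middle atom N4 and a formal negative charge on the terminal atom N5. The partner is also the same in both reactions: an alkyne with the triple bond C8-C9, bromine on C8 and a methyl group on C9. Two new bonds form, N7-C8 and N5-C9, and no bond breaks as drawn. Each product is a triazole, a ring of five atoms that runs N7, N4, N5, C9, C8 and carries no formal charges. In this ring the bromine-bearing C8 is the neighbour of N7, which keeps its group from the azide, and the methyl-bearing C9 is the neighbour of N5.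

The two barriers have one kind of zero: the separated molecules; both media are asked on one set of geometries, optimised in the gas phase; two barriers that lie 1.0 kcal/mol or less apart count as too close to call; the kind of energy and the level stay the same throughout: electronic energy, at B3LYP-D3(BJ)/def2-SVP.

For the 3-methoxyphenyl member the barrier in the gas phase is 15.4 kcal/mol, for the tert-butyl member it is 16.3 kcal/mol; with 0.9 kcal/mol between the two, the barriers are too close to call.

The 3-methoxyphenyl member's barrier stands at 16.4 kcal/mol and the tert-butyl member's at 17.5 kcal/mol in a conductor-like polarizable continuum model of toluene; the 3-methoxyphenyl member's is the lower by 1.1 kcal/mol.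

The 3-methoxyphenyl member's barrier moves by +1.0 kcal/mol from the gas phase to the conductor-like model of toluene, the tert-butyl member's by +1.2 kcal/mol; with its sign, as the tert-butyl member's barrier less the 3-methoxyphenyl member's, the gap reads +0.9 kcal/mol and then +1.1 kcal/mol: a move of 0.2 kcal/mol.

Across 420 counted pairs of 327 reactions in this class, 1.2 kcal/mol is the median size of a barrier's move and 0.2 kcal/mol that of a gap's; eight of ten gaps move by 0.5 kcal/mol or less; where the gap is called in the gas phase, in 226 pairs, the order holds in the conductor-like model of toluene in 201, turns in none and is too close to call in 25; the count holds this pair too.

Turning to a further pair of the class, the gap in the gas phase stands for the gap in the conductor-like model of toluene, give or take 0.5 kcal/mol in eight cases of ten; a single barrier is another matter: its median move, 1.2 kcal/mol, is at least twice the gap's, 0.2 kcal/mol; these numbers leave aside how near the continuum model comes to the truth.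

This pair's gap moves by 0.2 kcal/mol, within the 0.5 kcal/mol that eight of ten keep; the order of the two is too close to call in the gas phase and called in the conductor-like model of toluene, with the 3-methoxyphenyl member the lower.

How often such an estimate holds was counted on some computed cases of the class; for further cases it may hold less often.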